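A: How high is the barrier of this step, and how far does that number differ from one level of theory to the next?

B: Let us take it patiently, and look at what sits on the reacting atoms in `[BH3-:4][NH3+:5].C[C:6](C)=[N:7]c1c(F)c(F)c(F)c(F)c1F>>[BH2:4][NH2:5].C[CH:6](C)[NH:7]c1c(F)c(F)c(F)c(F)c1F`. On the left, B4 carries three hydrogens, H4 among them, and a formal negative charge. It is bonded to N5, which carries three hydrogens, H5 among them, and a formal positive charge. In the partner, C6 bears two methyl groups and is double-bonded to N7, and N7 bears a phenyl ring with five fluorine atoms.

As drawn, from left to right, this step is a transfer of two hydrogens from an amine borane to an imine.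

Now compare the two sides of the drawing. Two bonds form, H4-C6 and H5-N7, and two break, B4-H4 and H5-N5. C6-N7 drops to a single bond. On the right, B4 and N5 keep two hydrogens each.

The saddle point and the minima on both sides were optimised at B3LYP-D3(BJ)/def2-SVP. Every other level below is a single point on those geometries. That leaves three questions. How high is the barrier at the level of the optimisation? What do the single points give? And how far apart do the two sides of the reaction lie?

Barriers are counted from the separated molecules; unless something else is named they are given in electronic energy, in the gas phase, at B3LYP-D3(BJ)/def2-SVP. For the optimised saddle point, the calculation has a barrier in electronic energy above the separated molecules at B3LYP-D3(BJ)/def2-SVP in the gas phase that comes to 2.4 kcal/mol. The single points open with a barrier in electronic energy above the separated molecules at B3LYP/6-31G(d)//B3LYP-D3(BJ)/def2-SVP in the gas phase that comes to 13.2 kcal/mol. The next single point brings a barrier in electronic energy above the separated molecules at M06-2X/6-311+G(d,p)//B3LYP-D3(BJ)/def2-SVP in the gas phase that comes to 7.4 kcal/mol. Two further single points remain, and one of them yields a barrier in electronic energy above the separated molecules at ωB97X-D/def2-TZVP//B3LYP-D3(BJ)/def2-SVP in the gas phase that comes to 10.4 kcal/mol. The remaining single point yields a barrier in electronic energy above the separated molecules at ωB97M-V/def2-TZVP//B3LYP-D3(BJ)/def2-SVP in the gas phase that comes to 11.2 kcal/mol.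

Now the two ends of the step. The calculation assigns the reaction a reaction energy of -28.9 kcal/mol in electronic energy between the separate, relaxed molecules of the two sides at B3LYP-D3(BJ)/def2-SVP in the gas phase. In the same sequence, the next entry is a reaction energy of -25.6 kcal/mol in electronic energy between the separate, relaxed molecules of the two sides at B3LYP/6-31G(d)//B3LYP-D3(BJ)/def2-SVP in the gas phase. Then comes a reaction energy of -30.3 kcal/mol in electronic energy between the separate, relaxed molecules of the two sides at M06-2X/6-311+G(d,p)//B3LYP-D3(BJ)/def2-SVP in the gas phase. After it stands a reaction energy of -28.7 kcal/mol in electronic energy between the separate, relaxed molecules of the two sides at ωB97X-D/def2-TZVP//B3LYP-D3(BJ)/def2-SVP in the gas phase. The sequence closes with a reaction energy of -28.0 kcal/mol in electronic energy between the separate, relaxed molecules of the two sides at ωB97M-V/def2-TZVP//B3LYP-D3(BJ)/def2-SVP in the gas phase.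

That brings us back to your second question: how far does each single point lie from the barrier of the optimisation level? Take the levels in the same sequence once more. In electronic energy in the gas phase, the change from B3LYP-D3(BJ)/def2-SVP to B3LYP/6-31G(d)//B3LYP-D3(BJ)/def2-SVP raises the barrier, counted from the separated molecules, by 10.9 kcal/mol. Next, in electronic energy in the gas phase, the change from B3LYP-D3(BJ)/def2-SVP to M06-2X/6-311+G(d,p)//B3LYP-D3(BJ)/def2-SVP raises the barrier, counted from the separated molecules, by 5.0 kcal/mol. Then, in electronic energy in the gas phase, the change from B3LYP-D3(BJ)/def2-SVP to ωB97X-D/def2-TZVP//B3LYP-D3(BJ)/def2-SVP raises the barrier, counted from the separated molecules, by 8.1 kcal/mol. And for the remaining level, in electronic energy in the gas phase, the change from B3LYP-D3(BJ)/def2-SVP to ωB97M-V/def2-TZVP//B3LYP-D3(BJ)/def2-SVP raises the barrier, counted from the separated molecules, by 8.9 kcal/mol.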